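`Cl[C:4]1=[CH:7][CH2:6][C:3](=[O:8])[CH2:1]1>>[O+:8]#[C-:3].Cl[C:4]([CH:7]=[CH2:6])=[CH2:1]`

`Fc1c(F)c(F)c([C:4]2=[CH:7][CH2:6][C:3](=[O:8])[CH2:1]2)c(F)c1F>>[O+:8]#[C-:3].Fc1c(F)c(F)c([C:4]([CH:7]=[CH2:6])=[CH2:1])c(F)c1F`

One class holds both reactions shown: taken from left to right as drawn, either one is a cheletropic loss of carbon monoxide from a cyclic ketone to a diene.

The chloro member and the pentafluorophenyl member share one frame: on the left-hand side stands a single molecule, a five-membered cyclic ketone with one double bond in the ring, and on the right-hand side stand two molecules, carbon monoxide and an open-chain diene. The ketone ring runs from C1 through C3, C6, C7 and C4 back to C1, with the carbonyl group at C3 and the ring double bond between C4 and C7. The bond changes are the same in both members. C6-C3 and C1-C3 break, and C3 is then bonded to O8 alone. C3-O8, a double bond on the left-hand side, is a triple bond on the right-hand side. C6-C7 rises to a double bond, C4-C1 rises to a double bond, and C7-C4 drops to a single bond. Every bond on the right-hand side joins atoms that are already bonded on the left-hand side. C1 and C6 are the terminal carbons of the diene, C4 and C7 its inner carbons. The one changed group stands on C4: a chlorine atom in the chloro member, and a pentafluorophenyl group, bonded through one of its ring carbons, in the pentafluorophenyl member. On both sides of each reaction the group sits on C4, an atom of C4-C1 and C7-C4. On the left-hand side C4 is next to C1, an atom of the breaking bond C1-C3, and C7 stands between C4 and C6.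

The same structures, optimised at B3LYP-D3(BJ)/def2-SVP, are used for both kinds of energy, and the harmonic frequencies come from that level; either member's reaction energy is a difference between the separate, relaxed molecules of the two sides: right-hand side less left-hand side; neither the level nor the medium changes: each number is a reaction energy at B3LYP-D3(BJ)/def2-SVP in the gas phase; lower means further towards the negative; at 1.0 kcal/mol or less apart, two reaction energies are too close to call; in the free energies the temperature is 298.15 K and each molecule is an ideal gas at 1 atm; two product molecules have more free motion than the one reactant had, and only the free energy counts that gain of entropy.

The chloro member's reaction energy in electronic energy amounts to 28.3 kcal/mol, the pentafluorophenyl member's to 31.3 kcal/mol: a difference of 3.0 kcal/mol, and the chloro member lies lower.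

The chloro member has a reaction energy of 13.5 kcal/mol in free energy, the pentafluorophenyl member one of 16.5 kcal/mol: the chloro member is lower in reaction energy by 3.0 kcal/mol.

Run the pentafluorophenyl member's reaction forwards and the chloro member's backwards, on paper: the energy of that exchange is the pentafluorophenyl member's reaction energy less the chloro member's.

On going from electronic energy to free energy the reaction energy of the chloro member shifts by -14.8 kcal/mol, the one of the pentafluorophenyl member by -14.8 kcal/mol: the difference stays at +3.0 kcal/mol, the same to the tenth.

The count for this class covers 320 pairs built from 264 reactions: 0.3 kcal/mol is the median size of a difference's change, 14.8 kcal/mol that of a reaction energy's shift; in eight pairs out of ten the change is 0.7 kcal/mol or less; of 192 pairs with a lower member in electronic energy, that member is still the lower in free energy in 163, the other one in none, and the call is too close in 29; this pair is part of that count.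

In the case of one more pair from this class, carry the difference in electronic energy over unchanged; eight times out of ten the difference in free energy lies within 0.7 kcal/mol of that; the ranking is kept in 163 of 192 ranked pairs; single reaction energies are shifted at least twice as much, 14.8 kcal/mol against 0.3 kcal/mol in the median; the accuracy of the harmonic treatment is not what these counts test.

In this pair the difference is the same to the tenth at both settings, within the rule's 0.7 kcal/mol; in electronic energy as in free energy, the lower reaction energy belongs to the chloro member.

How often such an estimate holds was counted on some computed cases of the class; for further cases it may hold less often.

The electronic reaction energies are better taken from ωB97M-V/def2-TZVP, which on the same geometries gives +24.0 kcal/mol for the chloro member and +25.2 kcal/mol for the pentafluorophenyl member.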